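A: Start with the drawn ring of `C[Si](C)(C)[C:3]1=[CH:8][C:9](=[O:5])[C:7](=[O:1])[O:4]1`: five members, C3, C8, C9, C7 and O4. The trimethylsilyl group sits on C3, a hydrogen sits on C8, and these two carbons share the ring's double bond. C9 carries the ketone oxygen O5, C7 carries O1, and O4 links C7 back to C3.

B: What has to happen to that ring?

A: Two bonds break, O4-C7 and C7-C9, both at C7. That carbon departs with O1 as carbon monoxide, `[C-]#[O+]`, and the open chain `C[Si](C)(C)[C:3](=[O:4])[CH:8]=[C:9]=[O:5]` remains. In that chain O4-C3 rises to a double bond, C8-C3 drops to a single bond, and C9-C8 rises to a double bond, while in the carbon monoxide C7-O1 rises to a triple bond.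

B: Where was the saddle point of this step located?

A: Its geometry and those of the minima on both sides were optimised at B3LYP-D3(BJ)/def2-SVP. Every other level here is a single point on those geometries. Energies are given in electronic energy at B3LYP-D3(BJ)/def2-SVP in the gas phase, unless something else is named, and a barrier is counted from the reactant at its lowest located minimum.

B: How high is the barrier, what is the reaction energy, and how far do those numbers differ from level to level?

A: At the level of the geometries, the step needs a barrier of 29.7 kcal/mol in electronic energy above the reactant at its lowest located minimum at B3LYP-D3(BJ)/def2-SVP in the gas phase. For the two sides the calculation has a reaction energy in electronic energy between the separate, relaxed molecules of the two sides at B3LYP-D3(BJ)/def2-SVP in the gas phase that comes to 24.3 kcal/mol.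

B: Take the names in order, then. What about B3LYP/6-31G(d)?

A: That single point returns a barrier of 29.0 kcal/mol in electronic energy above the reactant at its lowest located minimum at B3LYP/6-31G(d)//B3LYP-D3(BJ)/def2-SVP in the gas phase. Beside it stands a reaction energy in electronic energy between the separate, relaxed molecules of the two sides at B3LYP/6-31G(d)//B3LYP-D3(BJ)/def2-SVP in the gas phase that comes to 21.5 kcal/mol. Set against B3LYP-D3(BJ)/def2-SVP, B3LYP/6-31G(d)//B3LYP-D3(BJ)/def2-SVP moves the barrier, counted from the reactant at its lowest located minimum, by 0.7 kcal/mol, which counts as about the same, both in electronic energy in the gas phase.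

B: And the next basis set, B3LYP-D3(BJ)/def2-TZVP?

A: Here the step needs a barrier of 26.8 kcal/mol in electronic energy above the reactant at its lowest located minimum at B3LYP-D3(BJ)/def2-TZVP//B3LYP-D3(BJ)/def2-SVP in the gas phase. The two sides are separated by a reaction energy in electronic energy between the separate, relaxed molecules of the two sides at B3LYP-D3(BJ)/def2-TZVP//B3LYP-D3(BJ)/def2-SVP in the gas phase that comes to 17.7 kcal/mol. Set against B3LYP-D3(BJ)/def2-SVP, B3LYP-D3(BJ)/def2-TZVP//B3LYP-D3(BJ)/def2-SVP lowers the barrier, counted from the reactant at its lowest located minimum, by 2.9 kcal/mol, both in electronic energy in the gas phase.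

B: What does M06-2X/6-311+G(d,p) make of the same structures?

A: It returns a barrier of 30.8 kcal/mol in electronic energy above the reactant at its lowest located minimum at M06-2X/6-311+G(d,p)//B3LYP-D3(BJ)/def2-SVP in the gas phase. Beside it stands a reaction energy in electronic energy between the separate, relaxed molecules of the two sides at M06-2X/6-311+G(d,p)//B3LYP-D3(BJ)/def2-SVP in the gas phase that comes to 16.8 kcal/mol. Set against B3LYP-D3(BJ)/def2-SVP, M06-2X/6-311+G(d,p)//B3LYP-D3(BJ)/def2-SVP raises the barrier, counted from the reactant at its lowest located minimum, by 1.1 kcal/mol, both in electronic energy in the gas phase.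

B: What comes out at PBE0-D3(BJ)/def2-TZVP?

A: This single point returns a barrier of 34.1 kcal/mol in electronic energy above the reactant at its lowest located minimum at PBE0-D3(BJ)/def2-TZVP//B3LYP-D3(BJ)/def2-SVP in the gas phase. For the two sides it has a reaction energy in electronic energy between the separate, relaxed molecules of the two sides at PBE0-D3(BJ)/def2-TZVP//B3LYP-D3(BJ)/def2-SVP in the gas phase that comes to 27.3 kcal/mol. Set against B3LYP-D3(BJ)/def2-SVP, PBE0-D3(BJ)/def2-TZVP//B3LYP-D3(BJ)/def2-SVP raises the barrier, counted from the reactant at its lowest located minimum, by 4.4 kcal/mol, both in electronic energy in the gas phase.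

B: Which numbers belong to the remaining name, ωB97X-D/def2-SVP?

A: The step needs a barrier of 35.4 kcal/mol in electronic energy above the reactant at its lowest located minimum at ωB97X-D/def2-SVP//B3LYP-D3(BJ)/def2-SVP in the gas phase. Beside it stands a reaction energy in electronic energy between the separate, relaxed molecules of the two sides at ωB97X-D/def2-SVP//B3LYP-D3(BJ)/def2-SVP in the gas phase that comes to 25.7 kcal/mol. Set against B3LYP-D3(BJ)/def2-SVP, ωB97X-D/def2-SVP//B3LYP-D3(BJ)/def2-SVP raises the barrier, counted from the reactant at its lowest located minimum, by 5.8 kcal/mol, both in electronic energy in the gas phase.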